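`C=[C:6]([N:1]=[C:8](N)N)[N:4](C)C`

Look at the ring of four reacting atoms at the saddle point of this step, N4, C6, N1 and C8, and keep the drawing in view: `C=[C:6]([N:1]=[C:8](N)N)[N:4](C)C>>C=[C:6]=[N:1][C:8](N)(N)[N:4](C)C`. What can you read off it? On the left, N4 carries two methyl groups and is bonded to C6. C6 also carries a methylene end and is joined to N1, and N1 is double-bonded to C8, which holds two amino groups. On the right, N4 is bonded to C8. So N4-C8 forms and N4-C6 breaks. C8-N1 drops to a single bond, and C6-N1 rises to a double bond.

The saddle point and the minima on both sides were optimised at B3LYP-D3(BJ)/def2-SVP, and every other level you meet today is a single point on those structures. Two questions stay open. How high is the barrier at each level? And how far does each level stand from the geometry's own?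

Unless something else is named, an energy here is an electronic energy at B3LYP-D3(BJ)/def2-SVP in the gas phase, and a barrier is counted from the minimum at the reactant end of the path. Start there: the calculation gives a 58.6 kcal/mol barrier in electronic energy above the minimum at the reactant end of the path at B3LYP-D3(BJ)/def2-SVP in the gas phase. For the two ends of the step you have a reaction energy of 30.9 kcal/mol in electronic energy between the minima at the two ends of the path at B3LYP-D3(BJ)/def2-SVP in the gas phase.

What happens when the dispersion term goes? Take the single point and you get a 60.9 kcal/mol barrier in electronic energy above the minimum at the reactant end of the path at B3LYP/def2-SVP//B3LYP-D3(BJ)/def2-SVP in the gas phase. The two ends give a reaction energy of 31.3 kcal/mol in electronic energy between the minima at the two ends of the path at B3LYP/def2-SVP//B3LYP-D3(BJ)/def2-SVP in the gas phase. At B3LYP-D3(BJ)/def2-SVP, in electronic energy, the D3(BJ) dispersion term lowers the barrier, counted from the minimum at the reactant end of the path, by 2.3 kcal/mol.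

Now take a level with another basis set. What does it say about this saddle point? You get a 57.1 kcal/mol barrier in electronic energy above the minimum at the reactant end of the path at M06-2X/def2-TZVP//B3LYP-D3(BJ)/def2-SVP in the gas phase. And the two ends? They give a reaction energy of 27.1 kcal/mol in electronic energy between the minima at the two ends of the path at M06-2X/def2-TZVP//B3LYP-D3(BJ)/def2-SVP in the gas phase. In electronic energy in the gas phase, the change from B3LYP-D3(BJ)/def2-SVP to M06-2X/def2-TZVP//B3LYP-D3(BJ)/def2-SVP lowers the barrier, counted from the minimum at the reactant end of the path, by 1.6 kcal/mol.

One level remains, on that same basis set. How high is the saddle point here? You get a 55.4 kcal/mol barrier in electronic energy above the minimum at the reactant end of the path at ωB97M-V/def2-TZVP//B3LYP-D3(BJ)/def2-SVP in the gas phase. The two ends give a reaction energy of 27.0 kcal/mol in electronic energy between the minima at the two ends of the path at ωB97M-V/def2-TZVP//B3LYP-D3(BJ)/def2-SVP in the gas phase. In electronic energy in the gas phase, the change from B3LYP-D3(BJ)/def2-SVP to ωB97M-V/def2-TZVP//B3LYP-D3(BJ)/def2-SVP lowers the barrier, counted from the minimum at the reactant end of the path, by 3.2 kcal/mol.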